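`CCOC(=O)[C:9]#[N+:8][O-:1].C[C:6]#[C:3]Br`

Notes to self on this step. Two bonds have to be made, C9-C3 and O1-C6, and both close the same ring. No atom leaves either partner: every atom of the two reactants ends up in the product. The reaction as drawn: `CCOC(=O)[C:9]#[N+:8][O-:1].C[C:6]#[C:3]Br>>CCOC(=O)[c:9]1[n:8][o:1][c:6](C)[c:3]1Br`.

As drawn, from left to right, this step is a 1,3-dipolar cycloaddition of a nitrile oxide to an alkyne.

Going through the partners one at a time. In `CCOC(=O)[C:9]#[N+:8][O-:1]`, C9 carries the ester group and is triple-bonded to N8. N8 carries the formal plus charge and O1 the formal minus charge, so the chain C9, N8, O1 is the three-atom piece of the new ring. In `C[C:6]#[C:3]Br`, C6 carries the methyl group, C3 carries the bromine, and the two are joined by a triple bond. The labels settle which end goes where, as drawn: C9 gets bonded to the bromine-bearing carbon, O1 to the methyl-bearing carbon.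

The product `CCOC(=O)[c:9]1[n:8][o:1][c:6](C)[c:3]1Br` holds a ring of five atoms. Walking round it in the labelled form: C9 to N8 to O1 to C6 to C3 and back to C9. The ester group stays on C9, the bromine on C3, the methyl group on C6. C9-N8 and C3-C6 are drawn triple in the reactants and are ring bonds in the product, and the formal charges on N8 and O1 are gone from the drawing. The atoms to watch from here on are C9, C3, O1 and C6, the four that end up in new bonds.

Conventions for everything below. The level is B3LYP-D3(BJ)/def2-SVP in the gas phase, the energies are given in electronic energy and a barrier is counted from the complex of the two partners, unless something else is named. Also, by bond order is meant the Wiberg bond order in the IAO basis.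

Where does the transition state lie? 23% of the stretch of the path in which the bonds change lies before the transition state. Now look at C9 with C3 and O1 with C6: the point at 24% of the stretch of the path in which the bonds change has an electronic energy at B3LYP-D3(BJ)/def2-SVP in the gas phase of 18.5 kcal/mol above the complex of the two partners, with 2.28 Å for C9-C3 (bond order 0.27), 2.34 Å for O1-C6 (0.19).

How high is the barrier? The calculation has a barrier that comes to 18.5 kcal/mol above the complex of the two partners, in electronic energy at B3LYP-D3(BJ)/def2-SVP in the gas phase. Right beside it goes a barrier that comes to 21.1 kcal/mol above the complex of the two partners, in electronic energy at ωB97M-V/def2-TZVP//B3LYP-D3(BJ)/def2-SVP in the gas phase.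

And how far have the bond changes come at the transition state? Judged by how far the bond changes have come at the transition state, 18% on average (under 40% early, over 60% late), the transition state is early; the per cent of the stretch says where it lies on the way, which is another measure. Along the path the bonds change in one stage.

Back to C9-C3 and O1-C6 for the other side of the barrier: the point at 97% of the stretch of the path in which the bonds change has an electronic energy at B3LYP-D3(BJ)/def2-SVP in the gas phase of 60.4 kcal/mol below the complex of the two partners, with 1.51 Å for C9-C3 (bond order 1.15), 1.47 Å for O1-C6 (1.03).

The point at 97% of that stretch is not the path's end: its energy stands 17.1 kcal/mol above the minimum at the product end of the path. Over the whole step the calculation has a reaction energy of -77.5 kcal/mol between the minima at the two ends of the path, in electronic energy at B3LYP-D3(BJ)/def2-SVP in the gas phase.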